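`C=[C:8](C)[CH:7]([OH:3])[C:1](C(C)C)=[O:4]`

The starting material carries a hydroxyl group on C7, and C7 stands between the ketone carbon C1 and the alkene carbon C8: `C=[C:8](C)[CH:7]([OH:3])[C:1](C(C)C)=[O:4]>>C=[C:8](C)[C:1](C(C)C)([OH:4])[CH:7]=[O:3]`. The steps of one class all share one pattern of changing bonds between the same elements; in this step a carbon-carbon bond forms, a hydrogen-oxygen bond forms, a carbon-carbon bond breaks, a hydrogen-oxygen bond breaks, a carbon-oxygen single bond becomes a double bond and a carbon-oxygen double bond becomes a single bond; the members are steps that start from one molecule, taken from two public data sets and computed anew. The sorting looks at the changing bonds and at which of them share an atom, at nothing beyond in the molecule; the members hold up to 10 non-hydrogen atoms.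

Take the left side group by group. It is an open-chain hydroxy ketone with eight carbons and two oxygens, and the right side is an isomer of it. C7 bears one hydrogen, the hydroxyl oxygen O3 with its hydrogen H3, and the two carbon neighbours C1 and C8. C1 is the carbonyl carbon of the ketone: it is double-bonded to O4 and carries an isopropyl group. C8 is the inner carbon of an isopropenyl group: it bears a methyl group and a double bond to a methylene end. The two oxygens stand on neighbouring carbons, O3 on C7 and O4 on C1.

In this step the isopropenyl group moves across from C7 to C1: C7-C8 breaks and C1-C8 forms. H3 passes from one oxygen to the other: O3-H3 breaks and O4-H3 forms. C7-O3 rises to a double bond, and C1-O4 drops to a single bond. At the saddle point the reacting atoms form a ring of six atoms: C1, C7, C8, O3, O4 and H3.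

The product is a hydroxy aldehyde. C1 now bears a hydroxyl group, made of O4 and the former H3, and the isopropenyl group, and it has become a carbon with four non-hydrogen neighbours. C7 is now an aldehyde carbon, with O3 as its carbonyl oxygen.

Electronic energies in the gas phase, barriers from the minimum at the reactant end of the path; both levels on geometries from B3LYP-D3(BJ)/def2-SVP. This step's barrier reads 45.9 kcal/mol at M06-2X/def2-TZVP and 46.5 kcal/mol at ωB97M-V/def2-TZVP, a move by +0.6 kcal/mol. Among the 178 steps of its class computed alike the median move is +0.4 kcal/mol; between -0.5 kcal/mol and +2.2 kcal/mol lie eight of ten: this step lies inside that span. The class's median move is small, +0.4 kcal/mol, so it is the allowance that counts; for a next step of this class computed alike, add the class's median to its barrier at M06-2X/def2-TZVP and allow 1.8 kcal/mol either way for the barrier at ωB97M-V/def2-TZVP: of the steps counted, eight of ten or more bear that out. Left as it stands, this step's 45.9 kcal/mol at M06-2X/def2-TZVP lies 0.6 kcal/mol from its barrier at ωB97M-V/def2-TZVP; adding the median gives 46.3 kcal/mol and leaves 0.2 kcal/mol: within the allowance. The 178 steps counted include this step.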